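Which groups sit at the reacting atoms of `C[CH:4](N)O.C[N:9]=[N+:3]=[CH-:2]>>C[NH:9]/[N:3]=[CH:2]\[C:4](C)(N)O`? C4 carries a methyl group, an amino group, a hydroxyl group and the hydrogen H4. In the partner, a chain of three heavy atoms runs from C2 through N3 to N9: N9 carries a methyl group, and C2 carries one hydrogen. This step is classed by the bonds that change in it: a carbon-carbon bond forms, a hydrogen-nitrogen bond forms, a carbon-hydrogen bond breaks and a nitrogen-nitrogen double bond becomes a single bond; the other members are steps that start from two molecules, taken from a public data set and computed anew, that share this pattern. Membership goes by the changing bonds and by which of them share an atom, not by what else the molecules bear; the largest member has 9 non-hydrogen atoms.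

What is each molecule? The one holding C4 is a neutral two-carbon chain with no multiple bond anywhere, and C4 is its saturated carbon, joined to both nitrogen and oxygen. The other is drawn with formal charges, minus on C2 and plus on N3, and with double bonds from N3 to both C2 and N9.

Which bonds change between which atoms? C4 and H4 part, and each goes to one end of the chain. The C4-H4 bond breaks, the new bond C4-C2 forms at one end, and the new bond N9-H4 forms at the other. N9-N3 drops to a single bond.

What shape do the reacting atoms take at the saddle point? C4, C2, N3, N9 and H4 form a ring of five atoms there.

What is new in the product? C4 now bears C2 in place of H4, N9 bears the former H4 beside its methyl group, and the formal charges of the chain are gone.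

One level throughout, B3LYP-D3(BJ)/def2-SVP, geometries and harmonic frequencies included; 298.15 K, ideal gases at 1 atm each; in this class two molecules meet at the saddle point; each barrier is taken from the separated molecules. A free energy of activation holds more than the electronic barrier: the changes in zero-point energy and thermal enthalpy, and the entropy change times minus the temperature. This step's barrier goes from 40.0 kcal/mol in electronic energy to 49.2 kcal/mol in free energy: by +9.2 kcal/mol. Taken alone the entropy term amounts to +11.6 kcal/mol; joining two freely moving molecules into one unit at the saddle point trades translation and rotation for vibration. The class is counted over 36 steps: their median correction is +9.2 kcal/mol, and four in five of them fall between +8.4 kcal/mol and +10.7 kcal/mol; the step told here lies inside that range. For a further step of the class: its electronic barrier plus 9.2 kcal/mol, margin 1.5 kcal/mol: enough in at least four of five counted steps. Here: 40.0 kcal/mol plus 9.2 kcal/mol makes 49.2 kcal/mol, against 49.2 kcal/mol computed: 0.0 kcal/mol apart, inside the margin.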